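The forecaster had the drawing to work from, along with the bonds that change, the level and the medium, and it had no computed number of any kind. The step as drawn is `CO[C@]1(C)C[C@H:2]2[CH:3]=[CH:4][C@@H:9]1[C:1](=O)[O:7]2>>O=[C:1]=[O:7].CO[C@]1(C)C[CH:2]=[CH:3][CH:4]=[CH:9]1`. As drawn, from left to right, this step is a retro-Diels-Alder loss of carbon dioxide from the bicyclic adduct of a 2-pyrone and an alkene.

Start with the left side of that drawing. A six-membered carbon ring runs through the quaternary carbon bearing the methoxy and methyl groups, then a methylene, then C2, C3, C4 and C9. C3 and C4 share the one drawn ring double bond. A two-atom bridge of C1 and O7 spans C9 and C2, and C1 also carries a carbonyl oxygen. On the right side that bridge has left as carbon dioxide, and the ring has become a diene. C9-C1 and C2-O7 break. C3-C2 and C9-C4 rise to double bonds, O7-C1 rises to a double bond, and C4-C3 drops to a single bond.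

The forecaster reasoned that a carbon-oxygen bond would give way more readily than a carbon-carbon bond. It reasoned that carbon dioxide would be an exceptionally stable fragment to release. It assumed that the methoxy and methyl groups would have little electronic influence from their carbon, which it mistook for a remote one, though that carbon is bonded directly to C9. From these points the forecaster inferred a barrier lower than an all-carbon framework would need. The forecaster pictured both bonds breaking in a single event, though not evenly. It thought that C2-O7 would be the weaker and more polar bond, with positive charge at C2 helped by the adjacent alkene. It thought that C9-C1 would be the stronger bond and would stretch less. The forecaster judged that both bonds would be clearly lengthened and the diene partly formed, and that the transition state would therefore be central.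

Now for the energy. Unless something else is named, an energy here is an electronic energy at ωB97M-V/def2-TZVP on geometries from B3LYP-D3(BJ)/def2-SVP in the gas phase and a barrier is counted from the minimum at the reactant end of the path. For the climb out of the bicyclic starting material, the calculation arrives at a barrier that comes to 38.3 kcal/mol above the minimum at the reactant end of the path, in electronic energy at ωB97M-V/def2-TZVP//B3LYP-D3(BJ)/def2-SVP in the gas phase. The blind forecast of 30.0 kcal/mol for the barrier in electronic energy above the minimum at the reactant end of the path at ωB97M-V/def2-TZVP//B3LYP-D3(BJ)/def2-SVP in the gas phase turned out 8.3 kcal/mol too low. The balance of the whole step is a -5.1 kcal/mol reaction energy between the minima at the two ends of the path, in electronic energy at ωB97M-V/def2-TZVP//B3LYP-D3(BJ)/def2-SVP in the gas phase.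

Next come the two bonds that hold the bridge in place. On the carbon side, the starting structure has C9-C1 measuring 1.53 Å at the reactant end of the path, and the optimised saddle point has C9-C1 measuring 1.78 Å at the transition state. The forecast of 1.90 Å for C9-C1 turned out 0.12 Å too long, which counts as a hit. At the other bridgehead, the molecule starts with C2-O7 measuring 1.45 Å at the reactant end of the path, and the saddle point brings C2-O7 measuring 2.20 Å at the transition state. The forecast of 2.10 Å for C2-O7 turned out 0.10 Å too short, which counts as a hit.

Lengths are one measure of a bond, and bond orders are another: bond orders are Wiberg bond orders in the IAO basis and charges are IAO charges, at B3LYP-D3(BJ)/def2-SVP. The two bonds on their way out show a bond order of 0.60 for C9-C1 at the transition state and a bond order of 0.26 for C2-O7. C9-C1 stands at 36% of its change in bond order, and C2-O7 stands at 71% of its change in bond order. For the new double bonds, the same structure has a bond order of 1.26 for C9-C4, a bond order of 1.43 for C3-C2 and a bond order of 1.52 for O7-C1. Across the ring, the same structure shows a bond order of 1.45 for C4-C3.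

The departing unit can be followed by its charges too. Its oxygen appears as O7 with a charge of -0.34 e at the reactant end of the path and as O7 with a charge of -0.44 e at the transition state. Its carbon appears as C1 with a charge of 0.52 e at the reactant end of the path and as C1 with a charge of 0.53 e at the transition state.

That leaves the course of the path and the look of the saddle point. The path runs in one stage, and along the path C2-O7 changes before C9-C1. On average the two breaking bonds stand at 54% of their change in bond order at the transition state. The blind forecast that the transition state would be central holds: the transition state is central.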